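`C=CC[N+:6](=[CH2:4])[O-:2].C[Se][CH:7]=[CH2:8]`

The ring of atoms in which the bonds change at the saddle point has five members, O2, N6, C4, C8 and C7, and they come from the two molecules of the reaction `C=CC[N+:6](=[CH2:4])[O-:2].C[Se][CH:7]=[CH2:8]>>C=CC[N:6]1[CH2:4][CH2:8][C@H:7]([Se]C)[O:2]1`. As drawn, from left to right, this step is a 1,3-dipolar cycloaddition of a nitrone to an alkene. The nitrone `C=CC[N+:6](=[CH2:4])[O-:2]` has a formally positive nitrogen, N6, which carries an allyl group, a double bond to the methylene carbon C4, and the formally negative oxygen O2. The alkene `[CH2:8]=[CH:7][Se]C` has two carbons: C7 bears the methylseleno group and one hydrogen, and C8 is a terminal methylene carbon. C4-C8 forms between the two methylene carbons, and O2-C7 forms between the oxygen and the carbon that bears selenium. C4-N6 drops to a single bond, and C8-C7 drops to a single bond. What is new in the product `C=CC[N:6]1[CH2:4][CH2:8][C@H:7]([Se]C)[O:2]1` is a saturated ring with nitrogen and oxygen as neighbours; N6 is now uncharged, and C7 is a stereocentre bearing O2, the methylseleno group and hydrogen. The saddle point is endo, with the methylseleno group as reference group. One level throughout, B3LYP-D3(BJ)/def2-SVP, gas phase, geometries and harmonic frequencies included; in this class two molecules meet at the saddle point; each barrier is taken from the separated molecules. The zero-point energy is the vibrational energy left at absolute zero; the saddle point's share less the starting point's is added to the electronic barrier. The electronic barrier of this step, 5.1 kcal/mol, becomes 6.7 kcal/mol with zero-point energy: the correction amounts to +1.6 kcal/mol. 319 steps of the class are counted: their median correction is +1.6 kcal/mol, and four of five run from +1.2 kcal/mol to +1.9 kcal/mol; this step's correction lies inside that range. With only the electronic barrier of a further step in hand: add 1.6 kcal/mol, keep 0.4 kcal/mol as margin; at least four of five counted steps lay inside. Checked on this step itself: 6.7 kcal/mol from the rule, 6.7 kcal/mol from the calculation, a distance of 0.0 kcal/mol, inside the margin. With the geometries unchanged, a better level, ωB97M-V/def2-TZVP, gives this step an electronic barrier of 12.1 kcal/mol.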